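I begin with the drawing: `C[O:3][c:8]1cc(/C=C2\OC(O)=C(c3cc(Cl)cc(Cl)c3)C2=O)c[cH:6][c:9]1-[c:2]1[cH:1]ccc[c:5]1[O:7]C`. I start at the far end, on a benzene ring carrying a pair of chlorine atoms, each meta to the point of attachment. That ring hangs on a ring of carbons closed by one oxygen, and this ring holds a hydroxy group and a ketone. An exocyclic double bond leaves it and runs to a single methine carbon. That carbon joins a benzene ring at the position across from C9. I step round this ring to C9 and find its bond to C2, which sits in a second benzene ring. The moving part is C2-C9, the single bond between these rings. No bond forms or breaks, and the ends are drawn alike. The step is the passage of two joined aromatic rings through one plane. I want the cost of that passage. The structures and energies were obtained with OrbMol v2, which is a neural network potential. I read the neighbours of the bond one at a time, with the labels in view. Around C2-C9, C1 bears a hydrogen, C5 bears a methoxy group, C6 bears a hydrogen and C8 bears a methoxy group. In the flat form C5 lines up with C6, and C1 with C8. A second flat form, C5 beside C8, was left out.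

The forecaster read this as a biaryl with one methoxy group on each ring beside the central bond, arranged to give the least crowded flat form. It saw O7 meet H6 and O3 meet H1, with the oxygens on opposite sides and the much worse oxygen-against-oxygen contact avoided. It pictured both methoxy groups lying in their ring planes with the methyls turned away, leaving only the small oxygen in each bay, where a mildly repulsive contact was partly softened by attraction to the aryl hydrogen. It counted on some gain in conjugation across the central bond when flat, and on the rings splaying outward at C2 and C9. It placed the barrier above that of the parent biaryl, yet well below that of a system with carbon substituents. It set aside the distant enone-bearing group as remote, a mild polariser of the first ring. It judged the start clearly twisted, pushed past the parent biaryl by the ortho oxygens and kept from perpendicular by the loss of conjugation.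

Now I turn to the calculation. The angle between the two ring planes goes from about 60° at the start to 0° in the transition structure and to about 60° at the end. The forecast of 57° for the twist at the start was about 3° too narrow. I follow the bond itself. C2-C9 moves from 1.49 Å through 1.51 Å in the transition state to 1.49 Å. The torsion angle C5-C2-C9-C8 measures 180° in the transition state. At the saddle point the angle C5-C2-C9 comes to 124°; it is 121° at the start and 121° at the end. I look into the bays. On the edge where C5 faces C6, the closest contact at the transition state is O7···H6 at 1.92 Å. On the edge where C1 faces C8, the closest contact at the saddle point is H1···O3 at 1.93 Å. The potential stands in for ωB97M-V in def2-TZVPD. I come to the energies last. Barriers count from the first minimum, in gas-phase electronic energy, unless noted. The path climbs over a 9.8 kcal/mol barrier in electronic energy. The path started from one starting conformer. The guess of 5.0 kcal/mol for the barrier in electronic energy lay 4.8 kcal/mol too low. The same passage costs a barrier of 11.0 kcal/mol in free energy at 298 K, low modes after Grimme. I close the cycle by comparing the ends. End minus start comes to 0.0 kcal/mol in electronic energy, and the two count as level. In free energy at 298 K, the end minus the start is 0.1 kcal/mol.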